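I start with what is drawn: `FC(F)(F)[C:9]1=[CH:2][C@H:7]2O[C@@H:5]1[CH:8]=[CH:4]2`. The trifluoromethyl group sits on C9. C9 is double-bonded to C2, and C2 carries one hydrogen. C5 is the neighbour of C9, C7 is the neighbour of C2, and the oxygen bridges C5 and C7. The other bridge is C8 and C4, double-bonded to each other, with one hydrogen on each. C8 hangs on C5 and C4 hangs on C7. So two two-carbon bridges span the same pair of bridgeheads, and only one of them carries the substituent.

That gives me a fork. Either bridge can leave as an alkyne. The bridgeheads, the oxygen and the remaining bridge stay behind as a five-membered ring. I begin with path 2. On path 2, C5-C9 and C7-C2 break. On this path C9-C2 gains triple-bond character and goes off as `C#CC(F)(F)F`. In the part that stays, C7-C4 and C8-C5 each rise to a double bond, C4-C8 drops to a single bond, and the ring is `c1ccoc1`.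

Now path 1, which uses the other bridge. On path 1, C5-C8 and C7-C4 break. On this path C8-C4 gains triple-bond character and goes off as `C#C`. In the part that stays, C7-C2 and C9-C5 each rise to a double bond, C2-C9 drops to a single bond, and the substituent stays on the ring of `FC(F)(F)c1ccoc1`. On both paths two bonds break and no new bond forms.

From the structures alone, one would expect the substituent to matter. The forecaster reasoned that the trifluoromethyl group would pull electrons strongly toward itself. The forecaster pictured the transition state as a cycloaddition run in reverse. It reasoned that an electron-poor two-carbon piece would pair well with the emerging oxygen diene. The forecaster argued that this pairing would stabilise the transition state of path 2. The forecaster judged that the plain bridge of path 1 would be a poorer partner. It thought that the bonds broken on path 1 would gain nothing from the substituent. The forecaster expected that path 2 would have the lower barrier.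

The level is ωB97M-V/def2-TZVP//B3LYP-D3(BJ)/def2-SVP in the gas phase and the energies are given in electronic energy, unless something else is named; a barrier is counted from the reactant at its lowest located minimum. The blind forecast that path 2 would have the lower barrier does not hold: the barrier in electronic energy above the reactant at its lowest located minimum at ωB97M-V/def2-TZVP//B3LYP-D3(BJ)/def2-SVP in the gas phase on path 2, 41.0 kcal/mol, and that on path 1, 41.9 kcal/mol, are about the same.

I weigh the gap on its own now: the barrier in electronic energy above the reactant at its lowest located minimum at ωB97M-V/def2-TZVP//B3LYP-D3(BJ)/def2-SVP in the gas phase of path 1 and that of path 2 lie 0.9 kcal/mol apart, which counts as about the same. Path 2 and path 1 lie too close to name a winner.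

I turn to how the two saddle points are built. The bond orders are of Wiberg's kind, in the IAO basis and the charges are IAO charges, at B3LYP-D3(BJ)/def2-SVP. Set side by side, the two paths are about the same in the mean share of their change in bond order that the two breaking bonds have made, the charge on C7, the charge on C5 and the synchronicity, all at the transition state.

How do the two breaking bonds of path 2 stand against each other? C5-C9 and C7-C2 are about equally far along at the transition state of path 2.

Next I go to the carbons of each leaving bridge. C9 bears the trifluoromethyl group, and C2, C8 and C4 each bear a hydrogen. Path 2 has C9 with a charge of -0.13 e at the transition state of path 2 and C2 with a charge of -0.19 e. Path 1 has C8 with a charge of -0.21 e at the transition state of path 1 and C4 with a charge of -0.21 e.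

Now I leave the saddle points for the product sides. The two sides differ in where the trifluoromethyl group ends up: on the alkyne for path 2, on the ring for path 1. The reaction energy in electronic energy between the separate, relaxed molecules of the two sides at ωB97M-V/def2-TZVP//B3LYP-D3(BJ)/def2-SVP in the gas phase on path 2, 21.4 kcal/mol, is higher than that on path 1, 15.5 kcal/mol.

I end by reading the two barriers once again, at the level that gave the geometries. The barrier in electronic energy above the reactant at its lowest located minimum at B3LYP-D3(BJ)/def2-SVP in the gas phase on path 2, 35.4 kcal/mol, is lower than that on path 1, 36.7 kcal/mol.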